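`[H]/N=[CH:7]/[CH2:5]/[N:1]=[CH:4]\C`

Let us start with the bonds: C7-N1 forms and C5-C7 breaks, and both changes belong to the same step. We draw the reactant, `[H]/N=[CH:7]/[CH2:5]/[N:1]=[CH:4]\C`. Here C5 is a methylene carbon that stands between the imine carbon C7 and the nitrogen N1, and N1 carries a double bond to C4. Now we draw the product, `[H]/N=[CH:7]/[N+:1](=[CH:4]/C)[CH2-:5]`. The carbon C7 has left C5 and is bonded to N1. The nitrogen now holds three carbon neighbours, C4, C5 and C7, and bears a formal positive charge. The methylene carbon C5 is joined to N1 alone among the heavy atoms and bears a formal negative charge. So we have a shift of the imine carbon from one atom to its neighbour, with charges drawn in the product where the reactant has none.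

The saddle point and the minima on both sides of it were optimised at B3LYP-D3(BJ)/def2-SVP, and each of the other levels is a single point on those structures. What do we want to learn at this board? How high is the barrier of this shift, and how does its number differ between these levels?

For the convention, energies are given in electronic energy at B3LYP-D3(BJ)/def2-SVP in the gas phase, unless something else is named, and a barrier is counted from the minimum at the reactant end of the path.

We take the shifts in turn and begin with the same basis set. Going from B3LYP-D3(BJ)/def2-SVP to B3LYP/def2-SVP//B3LYP-D3(BJ)/def2-SVP, in electronic energy in the gas phase, moves the barrier, counted from the minimum at the reactant end of the path, by 0.3 kcal/mol, which counts as about the same. Next we turn to the two levels with the other basis set. Going from B3LYP-D3(BJ)/def2-SVP to M06-2X/def2-TZVP//B3LYP-D3(BJ)/def2-SVP, in electronic energy in the gas phase, raises the barrier, counted from the minimum at the reactant end of the path, by 1.2 kcal/mol. For the remaining level, going from B3LYP-D3(BJ)/def2-SVP to ωB97M-V/def2-TZVP//B3LYP-D3(BJ)/def2-SVP, in electronic energy in the gas phase, raises the barrier, counted from the minimum at the reactant end of the path, by 4.6 kcal/mol.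

Now we write the barriers themselves beside the arrow, in the same order of levels: keeping the structures of the saddle point and of the minima on both sides as B3LYP-D3(BJ)/def2-SVP gave them, the barrier in electronic energy above the minimum at the reactant end of the path in the gas phase is 59.2 kcal/mol at B3LYP-D3(BJ)/def2-SVP, 59.4 kcal/mol at B3LYP/def2-SVP, 60.3 kcal/mol at M06-2X/def2-TZVP and 63.8 kcal/mol at ωB97M-V/def2-TZVP.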